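The reactant `[H]/N=C/[C:5](=[CH2:8])[N:7](N)[NH2:6]` carries a terminal methylene group, C8, joined by a double bond to C5. C5 in turn bears an imine arm and the nitrogen N7. N7 holds two amino groups, and one of them is N6 with the hydrogen H6 that is to move. In the product `[H]/N=C/[C-:5]([CH3:8])[N+:7](=[NH2+])[NH-:6]` that hydrogen stands on C8, which has become a methyl group, while N6 is drawn with a negative charge, C5 with a negative charge, and N7 with a positive charge and a double bond to the other nitrogen, itself positive. Read off the drawings, N6-H6 breaks and C8-H6 forms. C5-C8 drops to a single bond. The atoms H6, N6, N7, C5 and C8 lie in sequence along the skeleton, so at the saddle point the reacting atoms form a ring of five atoms, through which the hydrogen passes from nitrogen to carbon.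

The saddle point and the minima on both sides of it were optimised once, and each of the other levels is a single point on those geometries. An energy needs a convention: the level is B3LYP-D3(BJ)/def2-SVP in the gas phase and the energies are given in electronic energy, unless something else is named; a barrier is counted from the minimum at the reactant end of the path.

How far does the height of this one barrier depend on the level that evaluates it? Which way does each change of level move it, and by how much? The levels are taken by name, beginning with the one that keeps the basis set of the optimisation.

For this first change the calculation gives a plain answer: in electronic energy in the gas phase, the change from B3LYP-D3(BJ)/def2-SVP to B3LYP/def2-SVP//B3LYP-D3(BJ)/def2-SVP moves the barrier, counted from the minimum at the reactant end of the path, by 0.0 kcal/mol, which counts as about the same. The next level differs from the starting one in both parts of its name, and in electronic energy in the gas phase, the change from B3LYP-D3(BJ)/def2-SVP to M06-2X/def2-TZVP//B3LYP-D3(BJ)/def2-SVP raises the barrier, counted from the minimum at the reactant end of the path, by 6.4 kcal/mol. For the last level of the series, in electronic energy in the gas phase, the change from B3LYP-D3(BJ)/def2-SVP to ωB97M-V/def2-TZVP//B3LYP-D3(BJ)/def2-SVP raises the barrier, counted from the minimum at the reactant end of the path, by 6.1 kcal/mol.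

With the shifts stated, the heights themselves can be set side by side in the same order. According to the calculation, the barrier in electronic energy above the minimum at the reactant end of the path in the gas phase, always with the saddle point and the minima on both sides as optimised at B3LYP-D3(BJ)/def2-SVP, comes to 30.7 kcal/mol at B3LYP-D3(BJ)/def2-SVP, 30.6 kcal/mol at B3LYP/def2-SVP, 37.1 kcal/mol at M06-2X/def2-TZVP and 36.8 kcal/mol at ωB97M-V/def2-TZVP.

What remains is the balance between the two ends of the path: on which side of the reactant does the charge-separated product lie at each level? At the level of the optimisation the calculation gives a -2.9 kcal/mol reaction energy in electronic energy between the minima at the two ends of the path at B3LYP-D3(BJ)/def2-SVP in the gas phase. The next level in the series yields a -3.1 kcal/mol reaction energy in electronic energy between the minima at the two ends of the path at B3LYP/def2-SVP//B3LYP-D3(BJ)/def2-SVP in the gas phase. Then comes a 2.7 kcal/mol reaction energy in electronic energy between the minima at the two ends of the path at M06-2X/def2-TZVP//B3LYP-D3(BJ)/def2-SVP in the gas phase. The series closes with a 3.4 kcal/mol reaction energy in electronic energy between the minima at the two ends of the path at ωB97M-V/def2-TZVP//B3LYP-D3(BJ)/def2-SVP in the gas phase.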